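`CC[CH:4]=[N+:5]=[N-:8].C[C:3]1=[CH:7]C1`

Let us take one cycloaddition and ask what its barrier is. Start with the bonds. C4-C7 forms and N8-C3 forms; these are the two new bonds between `CC[CH:4]=[N+:5]=[N-:8]` and `C[C:3]1=[CH:7]C1`. In the drawn structures C4-N5 drops to a single bond, and C7-C3 drops to a single bond as well. The reacting atoms C4, N5, N8, C3 and C7 close a ring of five atoms at the transition state, and the product is `CC[C@@H:4]1[N:5]=[N:8][C@@:3]2(C)C[C@@H:7]12`.

There is one saddle point. How high does it lie? Before you can answer, you must say which kind of energy you mean and from where you count. Here is our convention: what follows is electronic energy at ωB97M-V/def2-TZVP on geometries from B3LYP-D3(BJ)/def2-SVP in the gas phase wherever nothing else is named, with each barrier counted from the separated molecules.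

On that footing the calculation finds a barrier of 9.4 kcal/mol in electronic energy above the separated molecules at ωB97M-V/def2-TZVP//B3LYP-D3(BJ)/def2-SVP in the gas phase.

Now walk through the kinds of energy, one at a time. What does the zero-point energy do? You get a barrier of 10.6 kcal/mol in electronic energy with zero-point energy above the separated molecules at ωB97M-V/def2-TZVP//B3LYP-D3(BJ)/def2-SVP in the gas phase. The enthalpy of activation is the difference in enthalpy between the transition state and the starting point of the count, thermal contributions included. For this step it comes out as a barrier of 10.0 kcal/mol in enthalpy above the separated molecules at ωB97M-V/def2-TZVP//B3LYP-D3(BJ)/def2-SVP in the gas phase. On the geometry level itself, going from electronic energy to enthalpy at B3LYP-D3(BJ)/def2-SVP in the gas phase moves the barrier, counted from the separated molecules, by 0.6 kcal/mol, which counts as about the same.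

And the free energy? With harmonic frequencies throughout, the computed value is a barrier of 23.3 kcal/mol in free energy (harmonic, 1 atm) above the separated molecules at ωB97M-V/def2-TZVP//B3LYP-D3(BJ)/def2-SVP in the gas phase. Does the treatment of the low modes matter? With that treatment you have a barrier of 23.4 kcal/mol in free energy (low modes after Grimme, 1 atm) above the separated molecules at ωB97M-V/def2-TZVP//B3LYP-D3(BJ)/def2-SVP in the gas phase. What about the standard state? Keep the same treatment of the low modes, change the standard state, and you read a barrier of 21.5 kcal/mol in free energy (low modes after Grimme, 1 M) above the separated molecules at ωB97M-V/def2-TZVP//B3LYP-D3(BJ)/def2-SVP in the gas phase.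

So much for the first question. Now the second: from where do you count? The two molecules can meet before they react, and you may start the count at that point too. Counted that way, the same saddle point shows a barrier of 12.7 kcal/mol in electronic energy above the complex of the two partners at ωB97M-V/def2-TZVP//B3LYP-D3(BJ)/def2-SVP in the gas phase. In free energy from this zero you find a barrier of 15.1 kcal/mol in free energy (low modes after Grimme, 1 atm) above the complex of the two partners at ωB97M-V/def2-TZVP//B3LYP-D3(BJ)/def2-SVP in the gas phase.

How far apart do the two zeros lie on the geometry level? There, counted from the complex of the two partners the barrier in electronic energy at B3LYP-D3(BJ)/def2-SVP in the gas phase is 4.4 kcal/mol higher than counted from the separated molecules. Keep basis-set superposition in mind: with a double-zeta basis, partners that sit close use each other's basis functions, so the complex and the saddle point both come out a few kcal/mol too low relative to the separated molecules.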